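On seeing `CCC[NH2+:5][BH3-:1].C[C:6](CF)=[O:8]>>CCC[NH:5][BH2:1].C[C@H:6](CF)[OH:8]`, the forecaster thought that H1 and H5 should cross to the carbonyl group through one cyclic transition state. As drawn, from left to right, this step is a transfer of two hydrogens from an amine borane to a carbonyl group. Partner A is `[BH3-:1][NH2+:5]CCC`, which bears B1, H1, N5 and H5, and partner B is `C[C:6](=[O:8])CF`, which bears C6 and O8.

The drawn structures fix the atoms at stake. In partner A, N5 carries the propyl chain, H5 and one further hydrogen, and it is bonded to B1, which carries H1 and two further hydrogens. The formal charges stand as plus on N5 and minus on B1. In partner B, C6 is double-bonded to O8 and carries a methyl group and a fluoromethyl group. As drawn, H1-C6 and H5-O8 form, B1-H1 and H5-N5 break, and C6-O8 drops to a single bond.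

The forecaster reasoned that the fluorine near C6 should make that carbon more electrophilic and should ease the arrival of H1. It reasoned that the propyl group on N5 would give a slight further help. The forecaster judged that the main cost would lie in pulling H1 off a negatively charged boron and in making C6 pyramidalize. From these opposing terms the forecaster inferred a figure for the barrier.

For the saddle point, the forecaster pictured B1-H1 as clearly stretched and H1-C6 as partly formed, with H5 still mostly on N5. The forecaster guessed a length for H1-C6 and a length for H5-N5 from that picture. The forecaster concluded that the transition state should be central, since neither bond-forming event would be far advanced.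

The height of the barrier is the natural place to begin. What follows is electronic energy at ωB97M-V/def2-TZVP on geometries from B3LYP-D3(BJ)/def2-SVP in the gas phase, with each barrier counted from the complex of the two partners, wherever nothing else is named. Keeping the structures of the saddle point and of the minima on both sides as B3LYP-D3(BJ)/def2-SVP gave them, the barrier in electronic energy above the complex of the two partners in the gas phase is 13.4 kcal/mol at B3LYP-D3(BJ)/def2-SVP, 14.0 kcal/mol at M06-2X/def2-TZVP, 10.7 kcal/mol at PBE0-D3(BJ)/def2-SVP, 11.5 kcal/mol at PBE0-D3(BJ)/def2-TZVP and 16.6 kcal/mol at ωB97M-V/def2-TZVP. The blind forecast of 22.0 kcal/mol for the barrier in electronic energy above the complex of the two partners at ωB97M-V/def2-TZVP//B3LYP-D3(BJ)/def2-SVP in the gas phase proved 5.4 kcal/mol too high. For the overall change, the calculation gives a reaction energy of -13.3 kcal/mol in electronic energy between the minima at the two ends of the path at ωB97M-V/def2-TZVP//B3LYP-D3(BJ)/def2-SVP in the gas phase.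

Next comes the cost of bringing the two partners into the geometry of the saddle point. The electronic distortion energy of partner B at B3LYP-D3(BJ)/def2-SVP in the gas phase, 17.2 kcal/mol, is smaller than that of partner A, 20.5 kcal/mol. Opposite these distortion costs stands an electronic interaction energy of -38.3 kcal/mol between the two distorted partners at the transition state at B3LYP-D3(BJ)/def2-SVP in the gas phase. The frontier orbitals offer a further view of the pairing. The gap from the HOMO of partner A to the LUMO of partner B at B3LYP-D3(BJ)/def2-SVP, 6.4 eV, is smaller than the gap from the HOMO of partner B to the LUMO of partner A at B3LYP-D3(BJ)/def2-SVP, 7.5 eV.

Now the geometry of the saddle point itself, beginning with the bond that delivers H1 to carbon. The optimised structure has an H1-C6 distance of 1.36 Å at the transition state. The forecast of 1.45 Å for H1-C6 proved 0.09 Å too long, which counts as a hit. On the nitrogen side, the path begins from an H5-N5 distance of 1.03 Å at the reactant end of the path and arrives at an H5-N5 distance of 1.15 Å at the transition state. The forecast of 1.15 Å for H5-N5 proved exactly right, which counts as a hit. The two remaining partners in the exchange complete the set of lengths. For the bond that H1 leaves, the computed structures give a B1-H1 distance of 1.23 Å at the reactant end of the path and a B1-H1 distance of 1.38 Å at the transition state. The oxygen side has an H5-O8 distance of 1.37 Å, and the path ends at an H5-O8 distance of 0.97 Å at the product end of the path. Along the path the bonds change in one stage.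

Lengths alone leave open how much bonding each contact carries. By bond order is meant the Wiberg bond order in the IAO basis, by charge the IAO charge, at B3LYP-D3(BJ)/def2-SVP. Around H1 the saddle point shows a bond order of 0.50 for B1-H1 at the transition state and a bond order of 0.43 for H1-C6. Around H5 it shows a bond order of 0.60 for H5-N5 and a bond order of 0.29 for H5-O8. The heavy atoms carry a bond order of 1.32 for C6-O8 and a bond order of 0.91 for B1-N5.

Charge moves between the molecules as well: partner A has given up 0.29 e of charge at the transition state, and partner B has taken up 0.29 e of charge at the transition state. Within the carbonyl group, O8 goes from a charge of -0.42 e on O8 at the reactant end of the path to a charge of -0.57 e on O8 at the transition state.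

How far has each bond come at the saddle point? B1-H1 has made 49% of its change in bond order, and H1-C6 has made 47% of its change in bond order. H5-N5 has made 27% of its change in bond order, and H5-O8 has made 28% of its change in bond order. The structure has a synchronicity of 0.82 at the transition state. On average the four forming and breaking bonds stand at 38% of their change in bond order at the transition state. The blind forecast that the transition state would be central does not hold: the transition state is early.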